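What sits at the reacting atoms, read straight off the drawing `O=C(C(F)(F)F)[C@:3]1(C(F)(F)F)[CH2:4][C:7](=O)[O:9]1>>O=[C:7]=[CH2:4].O=C(C(F)(F)F)[C:3](C(F)(F)F)=[O:9]`: C3 carries a trifluoromethyl group and a trifluoroacetyl group, C4 is a methylene with its two hydrogens, C7 is the lactone carbonyl carbon with its exocyclic oxygen, and O9 is the ring oxygen with nothing further on it. The step drawn here, read from left to right, is a [2+2] cycloreversion of a beta-lactone to a ketene and a carbonyl compound.

The ring of the reactant has four members, closed in the order C3, C4, C7, O9 and back to C3. C3 bears no hydrogen and is the one stereocentre of the molecule, drawn with a defined configuration. The carbonyl of the trifluoroacetyl group stands outside the ring, one bond away from C3, and none of its bonds changes in the drawing. All six fluorines sit on the two groups at C3; C4 and C7 carry none.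

Two ring bonds break: C4-C3 and O9-C7. They are opposite sides of the ring and share no atom. The other two ring bonds stay in place: C4-C7 rises to a double bond, and C3-O9 rises to a double bond. No pair of atoms gets a bond that it lacked in the reactant.

The ring is gone and two molecules stand in its place. One is the ketene `[CH2:4]=[C:7]=O`, with C7 now doubly bonded to both C4 and its oxygen. The other is `O=C([C:3](=[O:9])C(F)(F)F)C(F)(F)F`, where C3 is a carbonyl carbon, doubly bonded to O9 and still bearing both groups, which puts two carbonyl groups next to each other in a symmetric molecule.

Both barriers count from the reactant at its lowest located minimum, at B3LYP-D3(BJ)/def2-SVP in the gas phase, with geometries and harmonic frequencies of that level; in this class one molecule passes through the saddle point. Added here is the change in zero-point energy, the energy that a molecule's vibrations keep even at absolute zero. 52.6 kcal/mol in electronic energy, 49.4 kcal/mol with zero-point energy: a correction of -3.2 kcal/mol. 166 reactions counted for the class: a median correction of -3.0 kcal/mol, four in five between -3.5 kcal/mol and -2.6 kcal/mol. For a further reaction of the class: its electronic barrier less 3.0 kcal/mol, margin 0.5 kcal/mol: enough in at least four of five counted reactions. Here: 49.6 kcal/mol with the median correction, 49.4 kcal/mol by the calculation: 0.2 kcal/mol apart, inside the margin.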